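`CC[C@H:6]1[C:4](=O)[CH:2]=[C:1]1Cl`

I start with what sits on the reacting atoms. C6 carries the ethyl group and one hydrogen. C4 carries the carbonyl oxygen. C1 carries the chlorine. C2 carries one hydrogen. The drawn reactant has a four-membered ring, and the carbonyl group is part of it. So the ring holds one saturated carbon, one carbonyl carbon and two alkene carbons.

I write the step down as drawn: `CC[C@H:6]1[C:4](=O)[CH:2]=[C:1]1Cl>>CC/[CH:6]=[C:1](/Cl)[CH:2]=[C:4]=O`.

As drawn, from left to right, this step is an electrocyclic ring opening of a cyclobutenone to a vinylketene.

Now I compare the two sides atom by atom. On the left C4 is joined to C6 and to C2. On the right C4 is joined to C2 alone, besides its oxygen. So C4-C6 breaks. It is the one bond that breaks, and no new bond appears. C4-C2 rises to a double bond. C1-C6 rises to a double bond. C2-C1 drops to a single bond. I commit to that count: one bond breaks, three bonds change order. The chlorine stays on C1. The ethyl group stays on C6. The oxygen stays on C4. C1 sits between C6 and C2 on both sides of the arrow.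

What should the climb cost? The forecaster reasoned that the four-membered ring and the carbonyl group would make the opening easier. It argued that a full bond cleavage should still carry a real cost. The forecaster reasoned that the open form would give little help too, since that form should lie somewhat above the ring. The forecaster pictured the ethyl group turning inward during the opening. It thought this sense of rotation should add to the barrier. The forecaster concluded that the intrinsic cost and the inward penalty should both go into its figure.

Where should the top lie? The forecaster judged that the transition state would lie midway, with the reaction somewhat uphill. It expected a single stage, with bond breaking and rotation developing together.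

I turn to the calculation. Unless something else is named, an energy here is an electronic energy at B3LYP-D3(BJ)/def2-SVP in the gas phase, and a barrier is counted from the minimum at the reactant end of the path. The bond orders are of Wiberg's kind, in the IAO basis.

How high is the top? The climb comes out as a barrier of 26.5 kcal/mol in electronic energy above the minimum at the reactant end of the path at B3LYP-D3(BJ)/def2-SVP in the gas phase. Beside it I set a barrier of 29.4 kcal/mol in electronic energy above the minimum at the reactant end of the path at ωB97M-V/def2-TZVP//B3LYP-D3(BJ)/def2-SVP in the gas phase. The blind forecast of 32.0 kcal/mol for the barrier in electronic energy above the minimum at the reactant end of the path at B3LYP-D3(BJ)/def2-SVP in the gas phase was 5.5 kcal/mol too high.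

I commit to that height and move on. Where on the path does that top sit? The transition state comes at 52% of the stretch of the path in which the bonds change. The blind forecast that the transition state would be central holds: judged by how far the bond changes have come, the transition state is central.

And the shape of the whole path? The forecast that the path would run in one stage holds: the path runs in one stage.

I want to see the molecule at the crest. The bond to watch is C4-C6, the one bond that breaks. Close to the crest I find that 51% into the stretch of the path in which the bonds change, the electronic energy at B3LYP-D3(BJ)/def2-SVP in the gas phase stands at 26.5 kcal/mol above the minimum at the reactant end of the path; C4-C6 is 2.11 Å long (bond order 0.42).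

What comes on the far side of the crest? I stay with the same bond and look at it once more.

72% into that stretch the energy stands at 23.2 kcal/mol; C4-C6 is 2.31 Å long (bond order 0.21). The point at 72% of that stretch is not the path's end: its energy stands 24.1 kcal/mol above the minimum at the product end of the path. The calculation gives a reaction energy in electronic energy between the minima at the two ends of the path at B3LYP-D3(BJ)/def2-SVP in the gas phase that comes to -0.9 kcal/mol.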